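`CO[C:10]1=[CH:8][C@@H:2]2[CH:1]=[CH:5][C@@:4]1(C)[C:3](=O)[O:7]2`

The reactant carries a methyl group on the bridgehead carbon C4 and a methoxy group on C10, the alkene carbon bonded directly to C4, while the second bridgehead, C2, bears a hydrogen and the ring oxygen O7: `CO[C:10]1=[CH:8][C@@H:2]2[CH:1]=[CH:5][C@@:4]1(C)[C:3](=O)[O:7]2>>CO[c:10]1[c:4](C)[cH:5][cH:1][cH:2][cH:8]1.O=[C:3]=[O:7]`. The step drawn here, read from left to right, is a retro-Diels-Alder loss of carbon dioxide from the bicyclic adduct of a 2-pyrone and an alkyne. Three bridges link C2 and C4 in the reactant: the alkene carbons C8 and C10, the alkene carbons C1 and C5, and the lactone unit, in which the carbonyl carbon C3 is bonded to C4 and to O7. Two bonds break, C4-C3 and C2-O7, and these are the two links of the lactone bridge to the bridgeheads. The unit of C3 and O7 leaves with the carbonyl oxygen as carbon dioxide, and O7-C3 gains double-bond character. The bonds C4-C5, C4-C10, C1-C2, C2-C8, C5-C1 and C10-C8 make up the new benzene ring, in which C4 bears the methyl group, C10 the methoxy group, and C1, C2, C5 and C8 one hydrogen each. The two barriers are taken from the reactant at its lowest located minimum; one level serves throughout, B3LYP-D3(BJ)/def2-SVP in the gas phase, for geometries and harmonic frequencies too; in this class one molecule passes through the saddle point. Vibrations keep half a quantum each even at absolute zero: the zero-point energy; its change on the way to the saddle point goes into the barrier. A correction of -1.6 kcal/mol leads from this step's barrier of 12.4 kcal/mol in electronic energy to 10.8 kcal/mol with zero-point energy. 356 of this class's steps give a median correction of -1.7 kcal/mol; their middle four fifths span -1.9 kcal/mol to -1.5 kcal/mol; the step told here lies inside that range. With 1.7 kcal/mol taken off, the electronic barrier met the barrier with zero-point energy within 0.2 kcal/mol in at least four of five counted steps; the same serves for a further step of the class. On this step the rule predicts 10.7 kcal/mol, the calculation finds 10.8 kcal/mol, 0.1 kcal/mol away, inside the margin.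

How often such an estimate holds was counted on some computed cases of the class; for further cases it may hold less often.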